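`N[C:9](=O)[N:2](O)[O:7][CH3:1]`

Student: If I swap the hydroxy group on N2 for a methyl group, what happens to the barrier of this methyl shift?

Let us read the structures as drawn. The hydroxy member is `N[C:9](=O)[N:2](O)[O:7][CH3:1]` and its product is `N[C:9](=O)[N+:2](O)([O-:7])[CH3:1]`. The methyl member is `C[N:2]([O:7][CH3:1])[C:9](N)=O` and its product is `C[N+:2]([O-:7])([C:9](N)=O)[CH3:1]`. In both reactants N2 carries three groups: the oxygen O7 with its methyl carbon C1, the carbonyl carbon C9 with its amino group, and the group that varies. Between reactant and product C1-O7 breaks. C1-N2 forms. In the product N2 bears a formal positive charge and O7 a formal negative one. C1, N2 and O7 make up a ring of three atoms at the saddle point. The varied group sits directly on N2, an atom that takes up a bond.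

What would one expect from the structures alone? The forecaster reasoned that N2 has to offer its lone pair to C1 while beginning to bear positive charge. It reasoned that a methyl group on N2 should feed electron density to the nitrogen and steady that charge. A hydroxy group was expected to pull density away from N2. The forecaster thought a nitrogen between two oxygens would be a poor nucleophile and a poor bearer of positive charge.

Now the energies need a convention: unless something else is named, an energy here is an electronic energy at B3LYP-D3/TZVP in the gas phase, and a barrier is counted from the reactant as the data set optimised it on its own. The energies are the RGD1 data set's own, at B3LYP-D3/TZVP; the set assigned each saddle point to its reaction with a trained classifier and reports no path followed from any of them at a DFT level; bond orders and charges are ours, at B3LYP-D3(BJ)/def2-SVP on the data set's geometries. On the two barriers: the barrier in electronic energy at B3LYP-D3/TZVP in the gas phase (above the reactant as the data set optimised it on its own) of the hydroxy member and that of the methyl member lie 0.6 kcal/mol apart, which counts as about the same. On the two members side by side: the blind forecast that the methyl member would have the lower barrier does not hold: the barrier in electronic energy at B3LYP-D3/TZVP in the gas phase (above the reactant as the data set optimised it on its own) for the methyl member, 70.1 kcal/mol, and that for the hydroxy member, 69.5 kcal/mol, are about the same.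

Next comes each saddle point. A word on terms: by bond order is meant the Wiberg bond order in the IAO basis, by charge the IAO charge, at B3LYP-D3(BJ)/def2-SVP on the data set's geometries. The varied group stands on N2, and that atom's charge is the thing to ask about: the charge on N2 at the transition state of the methyl member, 0.03 e, is more negative than that at the transition state of the hydroxy member, 0.18 e. On the oxygen that gives up C1 the calculation gives a charge of -0.54 e on O7 at the transition state of the hydroxy member and a charge of -0.56 e on O7 at the transition state of the methyl member. On the position of the saddle point, the transition state is central in both members. For the remaining quantities, the two members are about the same in the mean share of their change in bond order that the two forming and breaking bonds have made, the charge on C1 and the synchronicity, all at the transition state. Last, the product side of the step: the reaction energy in electronic energy at B3LYP-D3/TZVP in the gas phase (between the molecules of the two sides, each as the data set optimised it on its own) for the methyl member, 12.8 kcal/mol, is higher than that for the hydroxy member, 2.7 kcal/mol.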